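`Cl[Si:1]Cl.CC(C)[SiH:7](C)C`

Two molecules stand on the left of the reaction, each built around one silicon atom. Si1 in `Cl[Si:1]Cl` carries two chlorine atoms and nothing else, and those two bonds are all it has. Si7 in `CC(C)[SiH:7](C)C` carries two methyl groups, an isopropyl group and the hydrogen atom H7, and it has four bonds. The whole change reads `Cl[Si:1]Cl.CC(C)[SiH:7](C)C>>CC(C)[Si:7](C)(C)[SiH:1](Cl)Cl`. As drawn, from left to right, this step is an insertion of a silylene into the Si-H bond of a hydrosilane.

In the drawn product, Si1 holds both chlorine atoms, Si7 and the former H7, four bonds in all. Si7 holds its three carbon groups and Si1, and it has four bonds again. Two new bonds are needed at Si1: Si1-Si7 forms and Si1-H7 forms. Si7-H7 breaks. H7 is the one atom that changes partner, passing from Si7 to Si1. Both chlorine atoms stay on Si1, and all three carbon groups stay on Si7.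

The three bonds can now be followed in the calculation. Here the level is B3LYP-D3(BJ)/def2-SVP in the gas phase, energies are told in electronic energy and a barrier is measured from the complex of the two partners, save where something else is named. Charges are IAO charges and bond orders are Wiberg bond orders in the IAO basis. Where do Si1, Si7 and H7 stand partway up the path? At 25% of the stretch of the path in which the bonds change, the electronic energy at B3LYP-D3(BJ)/def2-SVP in the gas phase is 10.7 kcal/mol above the complex of the two partners, with Si1-Si7 at 2.75 Å (bond order 0.21), Si1-H7 at 1.78 Å (0.35), Si7-H7 at 1.55 Å (0.58).

How high is the barrier on this path? The calculation gives a barrier of 22.4 kcal/mol at B3LYP-D3(BJ)/def2-SVP in the gas phase, in electronic energy, above the complex of the two partners. Beside it stands a barrier of 17.5 kcal/mol at ωB97M-V/def2-TZVP//B3LYP-D3(BJ)/def2-SVP in the gas phase, in electronic energy, above the complex of the two partners.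

Where does the transition state lie on the stretch in which Si1-Si7, Si1-H7 and Si7-H7 change? 65% of the stretch of the path in which the bonds change lies before the transition state.

How far have the three bonds changed at the transition state? The three forming and breaking bonds have made 62% of their change in bond order at the transition state, on average: by that measure (under 40% early, over 60% late) it is late; where it lies on the way, in per cent of the stretch, is another measure.

Si1, Si7 and H7 are again the atoms to read. At 65% of the stretch of the path in which the bonds change, the electronic energy at B3LYP-D3(BJ)/def2-SVP in the gas phase is 22.4 kcal/mol above the complex of the two partners, with Si1-Si7 at 2.43 Å (bond order 0.58), Si1-H7 at 1.64 Å (0.66), Si7-H7 at 1.83 Å (0.26). From the point at 65% of that stretch the energy has 48.0 kcal/mol yet to fall to the minimum at the product end of the path. The step has a reaction energy of -25.6 kcal/mol at B3LYP-D3(BJ)/def2-SVP in the gas phase, in electronic energy, between the minima at the two ends of the path.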